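`F[Si:9](F)(F)[CH2:1]/[CH:3]=[CH:8]/C1CCC1>>F[Si:9](F)(F)[C@H:8](C1CCC1)[CH:3]=[CH2:1]`

`F[Si:9](F)(F)[CH2:1]/[CH:3]=[CH:8]/c1cccnc1>>F[Si:9](F)(F)[C@@H:8](c1cccnc1)[CH:3]=[CH2:1]`

As drawn, from left to right, either reaction is a 1,3-silyl shift of an allylsilane.

The single change between the two structures is the group on C8. In the cyclobutyl member that group is a saturated four-membered carbon ring, attached through one ring carbon. In the 3-pyridyl member it is a six-membered pyridine ring, attached through a ring carbon that is separated from the ring nitrogen by one other ring carbon. The changed group sits directly on a reacting atom: C8 gains a bond to silicon.

Each reactant is an allylsilane. The silicon atom Si9 carries three fluorines and is bonded to the methylene carbon C1, C1 is bonded to C3, and C3 is double-bonded to C8. The bond Si9-C8 forms and Si9-C1 breaks. In the same step, C3-C8 drops to a single bond and C1-C3 rises to a double bond. Each product has its trifluorosilyl group on C8, which also carries a hydrogen, the ring group and a vinyl group made of C3 and C1. C1 is now a terminal methylene carbon. With four different groups attached, C8 is a stereocentre in each product.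

Both members' barriers are counted from the reactant at its lowest located minimum; no lower barrier is named where the two lie within 1.0 kcal/mol; all barriers here are electronic energies from one level, B3LYP-D3(BJ)/def2-SVP; no structure is optimised anew in the solvent model: the geometries are the gas-phase ones.

In the gas phase, the cyclobutyl member has a barrier of 45.9 kcal/mol and the 3-pyridyl member one of 47.6 kcal/mol, a gap of 1.7 kcal/mol with the cyclobutyl member as the lower.

The cyclobutyl member's barrier stands at 44.9 kcal/mol and the 3-pyridyl member's at 46.6 kcal/mol in a conductor-like polarizable continuum model of toluene, a gap of 1.7 kcal/mol with the cyclobutyl member as the lower.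

Between the gas phase and the conductor-like model of toluene the two barriers move by -1.0 kcal/mol (the cyclobutyl member) and -1.0 kcal/mol (the 3-pyridyl member): taken as the 3-pyridyl member's barrier less the cyclobutyl member's, the gap is +1.7 kcal/mol before the change and after, the same to the tenth.

For the 245 pairs counted in this class, which 186 reactions make up, the median size of a barrier's move is 0.6 kcal/mol, that of a gap's move 0.2 kcal/mol; 0.5 kcal/mol or less is the move of eight gaps in ten; where the gap is called in the gas phase, in 158 pairs, the order holds in the conductor-like model of toluene in 154, turns in none and is too close to call in 4; this pair is among those counted.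

For a further pair of this class, the gap in the conductor-like model of toluene is usually found within 0.5 kcal/mol of the gap in the gas phase; a single barrier is another matter: its median move, 0.6 kcal/mol, is at least twice the gap's, 0.2 kcal/mol; the 0.5 kcal/mol comes from the spread of the gaps' moves and says nothing of the error of the continuum model.

With 0.0 kcal/mol, the move of this pair's gap lies within the allowance of 0.5 kcal/mol; the cyclobutyl member has the lower barrier in the gas phase and in the conductor-like model of toluene alike: the order holds.

How often such an estimate holds was counted on some computed cases of the class; for further cases it may hold less often.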